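`CCOC(=O)/[CH:7]=[CH:6]/[O:9][CH2:8][C:1]#[CH:2]>>CCOC(=O)[C@H:7]([CH:2]=[C:1]=[CH2:8])[CH:6]=[O:9]`

`CC/[CH:7]=[CH:6]/[O:9][CH2:8][C:1]#[CH:2]>>CC[C@H:7]([CH:2]=[C:1]=[CH2:8])[CH:6]=[O:9]`

The two reactions drawn here belong to one class: read from left to right, each is a propargyl Claisen-type [3,3]-sigmatropic rearrangement to an allene.

One group separates the two structures: the ethoxycarbonyl member has an ethoxycarbonyl group on C7, and the ethyl member has an ethyl group there. The rest of both reactants is the same. Each is a propargyl vinyl ether: O9 links the methylene carbon C8 of a propargyl unit to the alkene carbon C6. C6 is double-bonded to C7, C8 is joined to C1, and C1 is triple-bonded to the terminal carbon C2. Reading along the chain gives six atoms, C7, C6, O9, C8, C1 and C2, and these make up the ring of the transition state in both members. The bond changes are the same in both. C7-C2 forms, joining the two ends of that chain, and O9-C8 breaks. C6-O9 rises to a double bond, C7-C6 drops to a single bond, and C8-C1 rises to a double bond. C1-C2, a triple bond as drawn, ends as a double bond. The varied group sits directly on a reacting atom, the carbon that takes the new bond. Each product is an allene, with C2, C1 and C8 in a row and C8 as its methylene end, attached through C2 to C7. C7 also carries the aldehyde carbon C6 and the varied group, and it is now a stereocentre.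

The geometries come from B3LYP-D3(BJ)/def2-SVP for both levels; the two barriers have one kind of zero: the reactant at its lowest located minimum; the barriers are told in electronic energy, in the gas phase; two barriers that lie 1.0 kcal/mol or less apart count as too close to call.

At B3LYP/def2-SVP one finds a barrier of 32.6 kcal/mol for the ethoxycarbonyl member and of 29.6 kcal/mol for the ethyl member, a gap of 3.0 kcal/mol with the ethyl member as the lower.

At B3LYP-D3(BJ)/def2-SVP the calculation gives 30.2 kcal/mol for the ethoxycarbonyl member and 26.8 kcal/mol for the ethyl member, a gap of 3.4 kcal/mol with the ethyl member as the lower.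

Set against B3LYP/def2-SVP, B3LYP-D3(BJ)/def2-SVP moves the ethoxycarbonyl member's barrier by -2.4 kcal/mol and the ethyl member's by -2.8 kcal/mol: the gap (the ethyl member's barrier less the ethoxycarbonyl member's) goes from -3.0 kcal/mol to -3.4 kcal/mol and so moves by 0.4 kcal/mol.

For the 79 pairs counted in this class, which 54 reactions make up, 2.8 kcal/mol is the median size of a barrier's move and 0.6 kcal/mol that of a gap's; eight of ten gaps move by 0.9 kcal/mol or less; counted over the 65 pairs whose gap is called at B3LYP/def2-SVP: the same order at B3LYP-D3(BJ)/def2-SVP in 59, the other order in none, too close to call in 6; this pair is one of those counted.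

For a further pair of this class, the gap at B3LYP-D3(BJ)/def2-SVP is usually found within 0.9 kcal/mol of the gap at B3LYP/def2-SVP; a single barrier is another matter: its median move, 2.8 kcal/mol, is at least twice the gap's, 0.6 kcal/mol; the 0.9 kcal/mol comes from the spread of the gaps' moves and holds nothing of the error of either level.

For this pair the gap's move is 0.4 kcal/mol: within the 0.9 kcal/mol of eight in ten; the ethyl member has the lower barrier at B3LYP/def2-SVP and at B3LYP-D3(BJ)/def2-SVP alike: the order holds.

How often such an estimate holds was counted on some computed cases of the class; for further cases it may hold less often.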